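The reaction is drawn as `C([CH:3]=[CH2:2])Oc1c(ccc([c:8]1)-c1c(C#N)c(=O)[nH]c(=O)[nH]1)OC>>[c:8]12[C@H:3](COc2c(OC)ccc1-c1c(c([nH]c([nH]1)=O)=O)C#N)[CH2:2]`. In the reactant, C8 is an aryl carbon that carries the unpaired electron. One ring neighbour of C8 bears a six-membered ring with two ring nitrogens, two carbonyl groups and a cyano group, and the other bears the allyl ether oxygen. C3 is the internal carbon of the allyl group, and C2 is its terminal methylene. One bond forms, C3-C8, and C2-C3 falls to a single bond; the unpaired electron sits on C2 in the product. In kind, the step is a five-membered ring closure by an aryl radical onto an allyl group.

The forecaster reasoned that the step trades a carbon-carbon pi bond for a sigma bond and gives a more stable alkyl radical in place of a very reactive aryl radical. It expected a strongly exothermic step with an early transition state. It thought that an aryl radical adds readily to a simple alkene. It judged the short tether to be the main source of the barrier, since the allyl group would have to twist out of the ring plane. Lost rotational freedom about the tether bonds should add to the free energy. The effects of the neighbouring ring should roughly cancel.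

How long is the forming bond at the transition state? The optimised saddle structure has a C3-C8 length of 2.32 Å in the transition state. The guess of 2.32 Å for C3-C8 was right to the printed digit. The product structure shows C3-C8 of length 1.52 Å at the path's end. For the two alkene carbons, the three optimised structures give a C2-C3 length of 1.33 Å at the path's reactant end, a C2-C3 distance of 1.35 Å in the transition structure and a C2-C3 distance of 1.49 Å at the end of the path.

How high is the climb to the saddle point? Counting starts at the starting minimum, in gas-phase free energy (298 K and 1 atm, low modes after Grimme). The energies and coordinates were produced by OrbMol v2, which is a neural network potential. The step has a barrier that comes to 3.0 kcal/mol. The blind forecast of 7.0 kcal/mol for the barrier came out 4.0 kcal/mol too high. For the product side, the computation finds a reaction energy of -31.7 kcal/mol between the two end minima. The path began from one starting conformer. The potential imitates ωB97M-V/def2-TZVPD.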